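The bonds to be made and broken all run between the labelled carbons of this drawing: `C=[C:2](C)[C:7](=O)O.N/[CH:4]=[CH:9]\N>>C=[C:2](C)[CH:9](N)[CH:4](N)[C:7](=O)O`. The class of this step gathers steps that start from two molecules, drawn from a public data set and recomputed at one level, in each of which, as here, two carbon-carbon bonds form, a carbon-carbon bond breaks and a carbon-carbon double bond becomes a single bond. In the steps of one class the same bonds change and the same ones share an atom; the members have at most 10 non-hydrogen atoms.

The acid `C=[C:2](C)[C:7](=O)O` has C2 as its branching carbon: C2 carries a methylene end through a double bond, a methyl group and the carboxyl carbon C7, and C7 carries a carbonyl oxygen and a hydroxyl group. In the alkene `N/[CH:4]=[CH:9]\N`, C4 and C9 each carry one amino group and one hydrogen, with the two amino groups drawn cis across the double bond. The bond to be broken, C7-C2, is the single bond that links the carboxyl carbon to the alkene carbon of the acid. C7-C4 forms between that carboxyl carbon and one amino-bearing carbon, and C2-C9 forms between the branching carbon and the other. C9-C4 drops to a single bond. At the saddle point the reacting atoms C2, C7, C4 and C9 form a ring of four atoms. New in the product `C=[C:2](C)[CH:9](N)[CH:4](N)[C:7](=O)O` are the two carbon-carbon bonds that put C9 and C4 into the chain between C2 and C7. C2 now bears C9 where it bore C7, and C7 now bears C4 where it bore C2. C9 now bears C2, C4, an amino group and a hydrogen, and C4 bears C7, C9, an amino group and a hydrogen, four different groups on each.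

B3LYP-D3(BJ)/def2-SVP for energies, geometries and harmonic frequencies alike, ideal gases at 298.15 K and 1 atm each; in this class two molecules meet at the saddle point, and barriers count from the separated molecules. A Gibbs free energy of activation adds to the electronic barrier the changes in zero-point energy, thermal enthalpy and, times minus the temperature, entropy. In electronic energy the barrier is 52.7 kcal/mol, in free energy 67.2 kcal/mol: this step's correction comes to +14.5 kcal/mol. +14.9 kcal/mol is the entropy term by itself: where two molecules moved and turned freely, one unit does so at the saddle point, and the rest has become vibration. +13.8 kcal/mol is the median correction over 186 of the class's steps, and +12.2 kcal/mol to +15.2 kcal/mol holds four in five of them; the step told here lies inside that range. For a further step of the class: its electronic barrier plus 13.8 kcal/mol, margin 1.6 kcal/mol: enough in at least four of five counted steps. On this step the rule predicts 66.5 kcal/mol, the calculation finds 67.2 kcal/mol, 0.7 kcal/mol away, inside the margin.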